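`[CH2:1]=[N+:8]=[N-:3].COC(=O)c1ccc([C:7]#[C:5]C)cc1`

Five atoms make up the ring: C1, N8, N3, C5 and C7. I write the step down as drawn: `[CH2:1]=[N+:8]=[N-:3].COC(=O)c1ccc([C:7]#[C:5]C)cc1>>COC(=O)c1ccc([C:7]2=[C:5](C)[N:3]=[N:8][CH2:1]2)cc1`. As drawn, from left to right, this step is a 1,3-dipolar cycloaddition of a diazo compound to an alkyne. Now I read the structures. C1 is the methylene end of the diazo compound, and N3 is its terminal nitrogen. C7 carries the benzene ring with the ester group. C5 carries the methyl group. C1-C7 is a new bond. N3-C5 is a new bond. Two molecules go in, one ring comes out, and a single saddle point stands on the way.

How high is that saddle point? In which kind of energy, and counted from where? I fix my convention now: here the level is ωB97M-V/def2-TZVP//B3LYP-D3(BJ)/def2-SVP in the gas phase, energies are told in electronic energy and a barrier is measured from the separated molecules, save where something else is named. I begin with the bare number, and the calculation finds an 18.5 kcal/mol barrier above the separated molecules, in electronic energy at ωB97M-V/def2-TZVP//B3LYP-D3(BJ)/def2-SVP in the gas phase. Zero-point energy comes next, and I write down a 19.9 kcal/mol barrier above the separated molecules, in electronic energy with zero-point energy at ωB97M-V/def2-TZVP//B3LYP-D3(BJ)/def2-SVP in the gas phase. Then enthalpy, with a 19.2 kcal/mol barrier above the separated molecules, in enthalpy at ωB97M-V/def2-TZVP//B3LYP-D3(BJ)/def2-SVP in the gas phase. Free energy is my next stop, and here I note a 31.0 kcal/mol barrier above the separated molecules, in free energy (harmonic, 1 atm) at ωB97M-V/def2-TZVP//B3LYP-D3(BJ)/def2-SVP in the gas phase.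

Grimme's treatment places each vibration's entropy between that of a harmonic oscillator and that of a free rotor, closer to the rotor the softer the vibration, while zero-point energy and enthalpy stay harmonic. With this treatment I get a 31.6 kcal/mol barrier above the separated molecules, in free energy (low modes after Grimme, 1 atm) at ωB97M-V/def2-TZVP//B3LYP-D3(BJ)/def2-SVP in the gas phase.

I turn to the standard state. The harmonic count comes to a 29.1 kcal/mol barrier above the separated molecules, in free energy (harmonic, 1 M) at ωB97M-V/def2-TZVP//B3LYP-D3(BJ)/def2-SVP in the gas phase. The count with treated low modes comes to a 29.7 kcal/mol barrier above the separated molecules, in free energy (low modes after Grimme, 1 M) at ωB97M-V/def2-TZVP//B3LYP-D3(BJ)/def2-SVP in the gas phase.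

Where does the count start? I have two zeros: the separated molecules and the complex that they form. From the complex, I take a 22.0 kcal/mol barrier above the complex of the two partners, in electronic energy at ωB97M-V/def2-TZVP//B3LYP-D3(BJ)/def2-SVP in the gas phase. Free energy from that zero gives a 25.6 kcal/mol barrier above the complex of the two partners, in free energy (harmonic, 1 M) at ωB97M-V/def2-TZVP//B3LYP-D3(BJ)/def2-SVP in the gas phase.

How far apart do the two zeros lie at the level of the geometries? Counted from the complex of the two partners the barrier in electronic energy at B3LYP-D3(BJ)/def2-SVP in the gas phase is 5.0 kcal/mol higher than counted from the separated molecules. The depth of the complex is no sharp number here: in a double-zeta basis close partners borrow each other's basis functions, and that lowers both the complex and the transition state by a few kcal/mol against the separated molecules. Where does the step lead? I move on to the product. The step ends with a reaction energy of -51.9 kcal/mol between the minima at the two ends of the path, in electronic energy at ωB97M-V/def2-TZVP//B3LYP-D3(BJ)/def2-SVP in the gas phase. The geometry level gives a reaction energy of -48.0 kcal/mol between the minima at the two ends of the path, in electronic energy at B3LYP-D3(BJ)/def2-SVP in the gas phase.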